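`O=[N+]([O-])/[CH:9]=[CH:1]/[CH:8]=[CH2:6].c1cc(C[CH:7]=[O:5])ccn1`

Start with the drawing. One molecule is a four-carbon chain, C9, C1, C8, C6, with a nitro group on C9 and a bare methylene end at C6. The other is an aldehyde: C7 carries O5, and a methylene arm links C7 to a pyridine ring. The step as drawn: `O=[N+]([O-])/[CH:9]=[CH:1]/[CH:8]=[CH2:6].c1cc(C[CH:7]=[O:5])ccn1>>O=[N+]([O-])[C@H:9]1[CH:1]=[CH:8][CH2:6][O:5][C@H:7]1Cc1ccncc1`.

The step drawn here, read from left to right, is a hetero-Diels-Alder reaction of a diene with a heterodienophile.

C9-C7 forms and C6-O5 forms. C1-C8 rises to a double bond. C9-C1 drops to a single bond, C8-C6 drops to a single bond, and C7-O5 drops to a single bond. The product holds a six-membered ring with one oxygen in it.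

The forecaster reasoned that the nitro group would make the diene strongly electron-poor. It reasoned that a simple aldehyde would be only a modest donor. The forecaster expected only a fair electronic match. It thought that carbonyl partners would be sluggish because the carbon-oxygen pi bond would be strong. It reasoned that the new carbon-oxygen sigma bond would repay that only in part at the transition state. The forecaster judged the barrier from these points.

For the energy of the step, the forecaster reasoned that two pi bonds would be traded for two sigma bonds. It expected a cost from the lost conjugation between nitro group and diene. It reasoned that the carbonyl pi bond would cost more than a carbon-carbon pi bond. The forecaster concluded that the step should still run downhill.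

Now the height of the climb. The setting, unless another is named: electronic energy, ωB97M-V/def2-TZVP//B3LYP-D3(BJ)/def2-SVP, the gas phase, with a barrier measured from the separated molecules. The calculation lands at a barrier of 20.4 kcal/mol above the separated molecules, in electronic energy at ωB97M-V/def2-TZVP//B3LYP-D3(BJ)/def2-SVP in the gas phase. The blind forecast of 28.0 kcal/mol for the barrier in electronic energy above the separated molecules at ωB97M-V/def2-TZVP//B3LYP-D3(BJ)/def2-SVP in the gas phase lies 7.6 kcal/mol over the calculated value.

From where is that counted? The two partners also form a complex, and that minimum is a second starting point. Measured from there, the calculation has a barrier of 29.0 kcal/mol above the complex of the two partners, in electronic energy at ωB97M-V/def2-TZVP//B3LYP-D3(BJ)/def2-SVP in the gas phase. As for the gap between the two zeros, counted from the complex of the two partners the barrier in electronic energy at B3LYP-D3(BJ)/def2-SVP in the gas phase is 11.4 kcal/mol higher than counted from the separated molecules. One caution: in a basis of this size each partner borrows the other's basis functions once the two are close, which lowers the complex and the transition state by a few kcal/mol against the separated molecules (basis-set superposition).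

Next, hold the structures still and change only the method. Keeping the structures of the saddle point and of the minima on both sides as B3LYP-D3(BJ)/def2-SVP gave them, the barrier in electronic energy above the separated molecules in the gas phase is 13.7 kcal/mol at B3LYP-D3(BJ)/def2-SVP, 17.9 kcal/mol at M06-2X/6-311+G(d,p), 12.2 kcal/mol at PBE0-D3(BJ)/def2-SVP, 20.1 kcal/mol at ωB97X-D/6-311+G(d,p) and 20.4 kcal/mol at ωB97M-V/def2-TZVP. Written as shifts, going from B3LYP-D3(BJ)/def2-SVP to M06-2X/6-311+G(d,p)//B3LYP-D3(BJ)/def2-SVP, in electronic energy in the gas phase, raises the barrier, counted from the separated molecules, by 4.2 kcal/mol. Likewise, going from B3LYP-D3(BJ)/def2-SVP to ωB97X-D/6-311+G(d,p)//B3LYP-D3(BJ)/def2-SVP, in electronic energy in the gas phase, raises the barrier, counted from the separated molecules, by 6.4 kcal/mol. For the third method, going from B3LYP-D3(BJ)/def2-SVP to PBE0-D3(BJ)/def2-SVP//B3LYP-D3(BJ)/def2-SVP, in electronic energy in the gas phase, lowers the barrier, counted from the separated molecules, by 1.5 kcal/mol.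

Solvent comes last. The barrier, counted from the separated molecules, rises by 4.1 kcal/mol on the way from the gas phase into a conductor-like polarizable continuum model of acetonitrile, at B3LYP-D3(BJ)/def2-SVP, in electronic energy, and the barrier, counted from the separated molecules, rises by 3.7 kcal/mol on the way from the gas phase into the SMD (solvation model based on density) continuum model of acetonitrile, at B3LYP-D3(BJ)/def2-SVP, in electronic energy. The second solvent gets the same two treatments. The barrier, counted from the separated molecules, rises by 2.1 kcal/mol on the way from the gas phase into a conductor-like polarizable continuum model of toluene, at B3LYP-D3(BJ)/def2-SVP, in electronic energy, and the barrier, counted from the separated molecules, rises by 2.6 kcal/mol on the way from the gas phase into the SMD (solvation model based on density) continuum model of toluene, at B3LYP-D3(BJ)/def2-SVP, in electronic energy.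

Now where the step leads. The step has a reaction energy that comes to -15.6 kcal/mol between the minima at the two ends of the path, in electronic energy at ωB97M-V/def2-TZVP//B3LYP-D3(BJ)/def2-SVP in the gas phase. The path shows a reaction energy that comes to -13.0 kcal/mol between the minima at the two ends of the path, in electronic energy at B3LYP-D3(BJ)/def2-SVP in the gas phase. The calculation finds a reaction energy that comes to -27.9 kcal/mol between the separate, relaxed molecules of the two sides, in electronic energy at ωB97M-V/def2-TZVP//B3LYP-D3(BJ)/def2-SVP in the gas phase. On the energy of the whole step, the blind forecast of -14.0 kcal/mol for the reaction energy in electronic energy between the separate, relaxed molecules of the two sides at ωB97M-V/def2-TZVP//B3LYP-D3(BJ)/def2-SVP in the gas phase lies 13.9 kcal/mol over the calculated value.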